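The drawing `O=[C:8]=[CH:4]Cl.CC[C:1](C)=[C:6]=O>>CC[C@:1]1(C)[C:8](=O)[C@H:4](Cl)[C:6]1=O` puts chlorine and one hydrogen on C4, and an ethyl group and a methyl group on C1.

As drawn, from left to right, this step is a [2+2] cycloaddition of two ketenes to a cyclobutane-1,3-dione.

What are the two molecules on the left? One is a ketene with the chain oxygen, C8, C4: C8 is double-bonded to its oxygen and to C4. The other is a ketene with the chain oxygen, C6, C1: C6 is double-bonded to its oxygen and to C1. Neither C8 nor C6 bears any further group.

What stands on the right? There is one molecule, built on a four-membered ring of carbon atoms. Its ring runs C1, C8, C4, C6 and back to C1, and C8 and C6 are its two carbonyl carbons. The drawing gives a defined configuration at C1 and at C4.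

Which bonds are new? The new bonds are C4-C6 and C8-C1. Each joins an atom of one ketene to an atom of the other.

Which bonds are gone? No atom leaves its partner. C4-C8 drops to a single bond, and C1-C6 drops to a single bond.

Only the level of the energy changes: the geometries are those of B3LYP-D3(BJ)/def2-SVP; each reaction energy is taken between the separate, relaxed molecules of the two sides; the comparison is of electronic energies in the gas phase.

This step's reaction energy reads -35.0 kcal/mol at B3LYP-D3(BJ)/def2-SVP and -28.3 kcal/mol at B3LYP-D3(BJ)/def2-TZVP, a shift of +6.7 kcal/mol.

Among the 52 steps counted for this class, the shift has its median at +6.9 kcal/mol; +6.0 kcal/mol to +8.0 kcal/mol holds eight of ten; this step, one of those counted, lies inside that span.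

For a further step of this class, add 6.9 kcal/mol to the value at B3LYP-D3(BJ)/def2-SVP, and the result estimates its reaction energy at B3LYP-D3(BJ)/def2-TZVP, allowing 1.1 kcal/mol (how far the span above reaches from its median); the margin tells how well the one level can stand in for the other in this class, not how accurate either is.

Applied to this step, the rule turns -35.0 kcal/mol into -28.1 kcal/mol (plus 6.9 kcal/mol); the calculation at B3LYP-D3(BJ)/def2-TZVP has -28.3 kcal/mol, 0.2 kcal/mol away, inside the margin. B3LYP-D3(BJ)/def2-TZVP puts this step's reaction energy too high: on the same geometries ωB97M-V/def2-TZVP gives -34.9 kcal/mol.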